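Note to self: one saddle point can carry several barriers, all correct, so keep track of which one is meant. Start with the drawing: `C/[N+:9]([O-:7])=[CH:5]/C1CC1.COC[N:6]=[CH2:1]>>COC[N:6]1[O:7][N:9](C)[C@H:5](C2CC2)[CH2:1]1`. In the left partner, C5 holds a cyclopropyl group and one hydrogen and is double-bonded to N9. N9 carries a methyl group and O7, with the formal positive charge on N9 and the formal negative charge on O7. In the right partner, C1 is a bare methylene end, double-bonded to N6, and N6 holds the methoxymethyl group. On the right of the arrow stands a five-membered ring. In it, N6 is joined to O7 and C1, while N9 is joined to O7 and C5. Two bonds form, C5-C1 and O7-N6. C5-N9 drops to a single bond, and so does C1-N6.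

As drawn, from left to right, this step is a 1,3-dipolar cycloaddition of a nitrone to an imine. This way round is one of two ways in which these two partners could add; calculation alone does not settle which way such partners take in an experiment.

The transition state in question has the endo shape: the methoxymethyl group on N6, the imine's nitrogen, points to the side of the dipole's middle atom, N9. Now the open questions. How high is the climb to this saddle point? Counted from where? And what becomes of the number when the same geometries go to other levels?

One convention for everything below: unless something else is named, an energy here is an electronic energy at ωB97M-V/def2-TZVP on geometries from B3LYP-D3(BJ)/def2-SVP in the gas phase and a barrier is counted from the separated molecules. This saddle point has a barrier that comes to 22.8 kcal/mol above the separated molecules, in electronic energy at ωB97M-V/def2-TZVP//B3LYP-D3(BJ)/def2-SVP in the gas phase.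

The two partners also form a complex, and that minimum at the reactant end of the path is a starting point of its own. From there, the saddle point has a barrier that comes to 31.5 kcal/mol above the complex of the two partners, in electronic energy at ωB97M-V/def2-TZVP//B3LYP-D3(BJ)/def2-SVP in the gas phase. How far apart do the two zeros lie? Counted from the complex of the two partners the barrier in electronic energy at B3LYP-D3(BJ)/def2-SVP in the gas phase is 12.4 kcal/mol higher than counted from the separated molecules. The depth of the complex is no sharp number here: in a double-zeta basis close partners borrow each other's basis functions, and that lowers both the complex and the transition state by a few kcal/mol against the separated molecules.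

Next comes the level of theory, with the structures held as they are. One set of structures, the saddle point and the minima on both sides as optimised at B3LYP-D3(BJ)/def2-SVP, gives a barrier in electronic energy above the separated molecules in the gas phase of 15.1 kcal/mol at B3LYP-D3(BJ)/def2-SVP, 19.4 kcal/mol at PBE0-D3(BJ)/def2-TZVP, 21.5 kcal/mol at ωB97X-D/6-311+G(d,p) and 22.8 kcal/mol at ωB97M-V/def2-TZVP. Taking the geometry's own level as the reference, from B3LYP-D3(BJ)/def2-SVP to PBE0-D3(BJ)/def2-TZVP//B3LYP-D3(BJ)/def2-SVP the barrier, counted from the separated molecules, rises by 4.3 kcal/mol; both barriers are in electronic energy in the gas phase. With that same reference, from B3LYP-D3(BJ)/def2-SVP to ωB97X-D/6-311+G(d,p)//B3LYP-D3(BJ)/def2-SVP the barrier, counted from the separated molecules, rises by 6.4 kcal/mol; both barriers are in electronic energy in the gas phase.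

Last question: where does the step lead? The step has an 8.5 kcal/mol reaction energy between the minima at the two ends of the path, in electronic energy at ωB97M-V/def2-TZVP//B3LYP-D3(BJ)/def2-SVP in the gas phase. The step shows a 14.7 kcal/mol reaction energy between the minima at the two ends of the path, in electronic energy at B3LYP-D3(BJ)/def2-SVP in the gas phase.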